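The three-nitrogen dipole `CN(C)C(=O)[N-:7]/[N+:2](C)=[N:9]/C` is a chain with a group on each atom. N7 at one end carries the dimethylcarbamoyl group and the formal negative charge, N2 in the middle carries a methyl group and the formal positive charge, and N9 at the other end carries a methyl group and is joined to N2 by the drawn double bond. The partner, propyne `C[C:4]#[CH:8]`, has a triple bond between C4 and C8: C4 bears a methyl group and C8 bears a hydrogen.

What can happen between them? Both ends of the chain must bond to the two alkyne carbons, and there are two ways to pair them. Path 2, `CN(C)C(=O)[N-:7]/[N+:2](C)=[N:9]/C.C[C:4]#[CH:8]>>CN(C)C(=O)[N:7]1[N:2](C)[N:9](C)[C:4](C)=[CH:8]1`, forms N9-C4 and N7-C8. Path 1, `CN(C)C(=O)[N-:7]/[N+:2](C)=[N:9]/C.C[C:4]#[CH:8]>>CN(C)C(=O)[N:7]1[N:2](C)[N:9](C)[CH:8]=[C:4]1C`, forms N9-C8 and N7-C4. On either path, C4-C8 drops to a double bond and N9-N2 drops to a single bond. Each product holds a five-membered ring of three nitrogens and two carbons. The two products differ in the neighbours of the acylated nitrogen: it is bonded to C8 in path 2 and to C4 in path 1.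

Which pairing might one pick from the structures alone? The forecaster reasoned that N7 would be the more nucleophilic terminus and that N9 would be the more electrophilic one. It reasoned that the methyl group of propyne would push electron density toward C8, which should leave C8 the carbon most open to attack. The forecaster thought that C4 would best carry developing positive character, and, probably mistakenly, that the pairing of N7 with C8 and N9 with C4 would be preferred electronically; the polarities it assumed favour the opposite pairing. The forecaster argued that path 1 would put the two largest substituents on adjacent ring atoms, and that path 2 would relieve this. The forecaster expected that path 2 would have the lower barrier.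

The level is ωB97M-V/def2-TZVP//B3LYP-D3(BJ)/def2-SVP in the gas phase and the energies are given in electronic energy, unless something else is named; a barrier is counted from the separated molecules. As to the barriers, the blind forecast that path 2 would have the lower barrier does not hold: the barrier in electronic energy above the separated molecules at ωB97M-V/def2-TZVP//B3LYP-D3(BJ)/def2-SVP in the gas phase on path 2, 17.1 kcal/mol, and that on path 1, 17.2 kcal/mol, are about the same.

How far have the atoms come at each saddle point? At each transition state the reacting atoms form a ring of five atoms. The charges are IAO charges and the bond orders are of Wiberg's kind, in the IAO basis, at B3LYP-D3(BJ)/def2-SVP. The saddle point of path 2 shows N9-C4 at 2.17 Å and N7-C8 at 2.08 Å at the transition state of path 2. At the transition state of path 2, N7-C8 and N9-C4 are about equally far along. The saddle point of path 1 shows N9-C8 at 1.98 Å and N7-C4 at 2.32 Å at the transition state of path 1. The transition state is early in both paths.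

That leaves the two heights side by side. The barrier in electronic energy above the separated molecules at ωB97M-V/def2-TZVP//B3LYP-D3(BJ)/def2-SVP in the gas phase of path 1 and that of path 2 lie 0.1 kcal/mol apart, which counts as about the same. Path 2 and path 1 lie too close to name a winner.

What differs between the two transition states at the nitrogen ends? The charge on N9 at the transition state of path 2, -0.19 e, is more negative than that at the transition state of path 1, -0.16 e. Likewise, the charge on N7 at the transition state of path 2, -0.25 e, is more positive than that at the transition state of path 1, -0.28 e.

How do the two products compare? The reaction energy in electronic energy between the separate, relaxed molecules of the two sides at ωB97M-V/def2-TZVP//B3LYP-D3(BJ)/def2-SVP in the gas phase on path 2, -58.6 kcal/mol, and that on path 1, -57.8 kcal/mol, are about the same.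

One further pair of barriers remains: the barrier in electronic energy above the separated molecules at B3LYP-D3(BJ)/def2-SVP in the gas phase on path 2, 11.6 kcal/mol, and that on path 1, 10.9 kcal/mol, are about the same.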